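The forecaster saw the structures and the bonds that change, along with the level, the medium and the question asked. It saw no number of the calculation. The step it faced is drawn as `C[S:8]C.COC(=O)[CH2:9][Br:2]>>COC(=O)[CH2:9][S+:8](C)C.[Br-:2]`. As drawn, from left to right, this step is a bimolecular alkylation of a sulfide by an alkyl halide to a sulfonium salt. Partner A is `C[S:8]C`, which bears S8, and partner B is `COC(=O)[CH2:9][Br:2]`, which bears Br2 and C9. S8 carries two methyl groups, and C9 is a methylene carbon between the ester carbonyl and Br2. Read off the drawing, S8-C9 forms and C9-Br2 breaks, and two neutral molecules give a cation and a bromide anion.

The forecaster reasoned that the sulfur of partner A would attack C9 from the side opposite to Br2. It reasoned that neutral partners should build ion-pair character only gradually. It expected C9-Br2 to be stretched at the transition state and S8-C9 to be still long, with a figure guessed for each distance. The forecaster concluded that the transition state should be central. The ester group on C9 was expected to activate the displacement, since the adjacent carbonyl should delocalize partial negative character on the central carbon. C9 was expected to offer easy access as a primary carbon. Bromide was expected to be a good leaving group in a polar medium, and partner A was expected to be a reasonably strong nucleophile toward soft carbon centres. The forecaster reasoned that charge would be created from neutral partners, so the polar medium should stabilize the transition state relative to the reactant complex. The forecaster concluded that the barrier from the complex should stay under that of a simple alkyl bromide with the same nucleophile.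

In the calculation, the path has a single stage. The bond to bromine comes in with C9-Br2 at 1.98 Å at the reactant end of the path, and the optimised structure then has C9-Br2 at 2.49 Å at the transition state. The forecast of 2.45 Å for C9-Br2 came out 0.04 Å too short, which counts as a hit. The new bond to sulfur stands at S8-C9 at 2.45 Å. The forecast of 2.40 Å for S8-C9 came out 0.05 Å too short, which counts as a hit. The path ends with S8-C9 at 1.83 Å at the product end of the path. The three reacting atoms make an angle S8-C9-Br2 of 173° at the transition state.

Electrons and bonds are the next question, and by bond order is meant the Wiberg bond order in the IAO basis, by charge the IAO charge, at B3LYP-D3(BJ)/ma-def2-SVP (with p functions on hydrogen). The reactant end has S8 with a charge of 0.06 e at the reactant end of the path and Br2 with a charge of -0.08 e. The saddle point has S8 with a charge of 0.34 e at the transition state and Br2 with a charge of -0.56 e. Between the two molecules, partner A has given up 0.41 e of charge at the transition state, and partner B has taken up 0.41 e of charge at the transition state. The optimised saddle point also carries S8-C9 with a bond order of 0.39 at the transition state and C9-Br2 with a bond order of 0.45. S8-C9 has made 40% of its change in bond order, and C9-Br2 has made 54% of its change in bond order. On average the two forming and breaking bonds stand at 47% of their change in bond order, with a synchronicity of 0.86 at the transition state. On the position of the saddle point along the path, the blind forecast that the transition state would be central holds: this is a central transition state.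

The frontier orbitals of the two molecules come next, with the HOMO of partner A at -6.3 eV at B3LYP-D3(BJ)/ma-def2-SVP (with p functions on hydrogen) and the LUMO of partner B at -1.7 eV at B3LYP-D3(BJ)/ma-def2-SVP (with p functions on hydrogen). The gap from the HOMO of partner A to the LUMO of partner B at B3LYP-D3(BJ)/ma-def2-SVP (with p functions on hydrogen), 4.5 eV, is smaller than the gap from the HOMO of partner B to the LUMO of partner A at B3LYP-D3(BJ)/ma-def2-SVP (with p functions on hydrogen), 8.4 eV.

What follows is electronic energy at ωB97X-D/def2-TZVP on geometries from B3LYP-D3(BJ)/ma-def2-SVP (with p functions on hydrogen) in a conductor-like polarizable continuum model of acetonitrile wherever nothing else is named, with each barrier counted from the complex of the two partners; the geometries were optimised in that medium too. Reshaping the two molecules has its price: the electronic distortion energy of partner B at B3LYP-D3(BJ)/ma-def2-SVP (with p functions on hydrogen) in a conductor-like polarizable continuum model of acetonitrile, 23.2 kcal/mol, is larger than that of partner A, 0.4 kcal/mol. Against that price stands an electronic interaction energy of -16.6 kcal/mol between the two distorted partners at the transition state at B3LYP-D3(BJ)/ma-def2-SVP (with p functions on hydrogen) in a conductor-like polarizable continuum model of acetonitrile. The step as a whole comes to a -8.5 kcal/mol reaction energy in electronic energy between the minima at the two ends of the path at ωB97X-D/def2-TZVP//B3LYP-D3(BJ)/ma-def2-SVP (with p functions on hydrogen) in a conductor-like polarizable continuum model of acetonitrile. From the other starting point, the calculation gives a barrier of 7.1 kcal/mol in electronic energy above the separated molecules at B3LYP-D3(BJ)/ma-def2-SVP (with p functions on hydrogen) in a conductor-like polarizable continuum model of acetonitrile. The final energy of this account is a barrier of 18.9 kcal/mol in electronic energy above the complex of the two partners at ωB97X-D/def2-TZVP//B3LYP-D3(BJ)/ma-def2-SVP (with p functions on hydrogen) in a conductor-like polarizable continuum model of acetonitrile. The blind forecast of 13.0 kcal/mol for the barrier in electronic energy above the complex of the two partners at ωB97X-D/def2-TZVP//B3LYP-D3(BJ)/ma-def2-SVP (with p functions on hydrogen) in a conductor-like polarizable continuum model of acetonitrile came out 5.9 kcal/mol too low.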